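What would somebody make of `C[c:3]1[n:2][cH:8][c:4](N)[n:9]1N>>C[C:3]1=[N:2][CH:8]1/[C:4](N)=[N:9]/N` who has only the drawing to go on? The forecaster thought first of a ring contraction, in which a five-membered ring would give way to a three-membered one. The drawing itself says this much. In the reactant `C[c:3]1[n:2][cH:8][c:4](N)[n:9]1N`, C3 carries the methyl group and is bonded to both ring nitrogens, N2 and N9. C8 carries the ring hydrogen, C4 an amino group, and N9 an amino group of its own. In the product `C[C:3]1=[N:2][CH:8]1/[C:4](N)=[N:9]/N`, C3-C8 forms and N9-C3 breaks. C3, N2 and C8 then make up the small ring, and C4 and N9 stand outside it as a chain.

How high did the forecaster expect the climb to be? It reasoned that the delocalisation of the reactant ring would be given up entirely on the way. It reasoned further that the small unsaturated ring would be costly to build, so that the step should run against the energy overall. The substituents were thought to offer some help. The methyl group on C3 was expected to support only weakly the electron deficiency that might develop at that carbon. The amino group on N9 was expected to make that nitrogen easier to part from. In the forecaster's view these aids could not pay for the two costs, and the barrier should be very high.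

What look did it give the saddle point? The forecaster argued that a step costing so much energy should have a transition state close to the product in character. The new carbon-carbon contact was expected to be drawn in from the distance of two ring atoms that are not neighbours. The carbon-nitrogen bond was expected to be stretched past a normal single bond.

Now to what has to be known, one item at a time. Is there a true saddle point at all, and of what shape? The optimised structure has a single imaginary frequency of 674i cm-1, and the reacting atoms form a ring of four atoms there. Which distance does that vibration change? C3-C8 makes up 94% of the stretching of the two forming and breaking bonds in the imaginary mode.

How close have the two carbons come? The geometry shows C3-C8 measuring 1.89 Å at the transition state, against C3-C8 measuring 1.45 Å at the product end of the path. The blind forecast of 1.85 Å for C3-C8 at the transition state came out 0.04 Å too short, which counts as a hit.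

How long is the bond that is being cut? Here the calculation finds N9-C3 measuring 2.12 Å, set beside N9-C3 measuring 1.39 Å at the reactant end of the path. On this second distance, the blind forecast of 2.05 Å for N9-C3 at the transition state came out 0.07 Å too short, which counts as a hit.

Lengths alone do not tell how much bonding remains, and a convention is needed for that: by bond order is meant the Wiberg bond order in the IAO basis, by charge the IAO charge, at B3LYP-D3(BJ)/def2-SVP. The saddle point has C3-C8 with a bond order of 0.42 at the transition state and N9-C3 with a bond order of 0.31. How far along is each? C3-C8 has covered 41% of the way to its product bond order, and N9-C3 has covered 73% of the way to its product bond order. What do the two amount to as a mean? On average the two forming and breaking bonds stand at 57% of their change in bond order. As to where the saddle point lies on the path, the blind forecast that the transition state would be late does not hold: the saddle point is central.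

The energy remains, and it too needs its convention: the level is ωB97M-V/def2-TZVP//B3LYP-D3(BJ)/def2-SVP in the gas phase and the energies are given in electronic energy, unless something else is named; a barrier is counted from the minimum at the reactant end of the path. What separates the two ends? The computed path ends with a reaction energy of 37.5 kcal/mol in electronic energy between the minima at the two ends of the path at ωB97M-V/def2-TZVP//B3LYP-D3(BJ)/def2-SVP in the gas phase. And what does the way over the top cost? The climb comes out as an 88.3 kcal/mol barrier in electronic energy above the minimum at the reactant end of the path at ωB97M-V/def2-TZVP//B3LYP-D3(BJ)/def2-SVP in the gas phase. The blind forecast of 60.0 kcal/mol for the barrier in electronic energy above the minimum at the reactant end of the path at ωB97M-V/def2-TZVP//B3LYP-D3(BJ)/def2-SVP in the gas phase came out 28.3 kcal/mol too low.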